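What has to change for `CCC#[N+][N-]C` and `C#C` to become `CCc1ccn(C)n1`? Read the labelled reaction, `CC[C:6]#[N+:4][N-:2]C.[CH:1]#[CH:3]>>CC[c:6]1[n:4][n:2](C)[cH:3][cH:1]1`. Two bonds are made: C6-C1 forms, and N2-C3 forms. Nothing is marked as broken. C6, N4 and N2 come from one molecule, C1 and C3 from the other, so the product holds a ring of five atoms. The ethyl group stays on C6 and the methyl group stays on N2.

A sceptic then asks what a barrier for this step rests on. It rests on structures, and structures have a level of their own. The saddle point and the minima on both sides were optimised at B3LYP-D3(BJ)/def2-SVP in the gas phase. The two further levels are single points on those same structures.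

Before any energy is named, the convention has to be fixed: the level is B3LYP-D3(BJ)/def2-SVP in the gas phase and the energies are given in electronic energy, unless something else is named; a barrier is counted from the separated molecules.

Which questions are open now? How does the barrier respond when the level is exchanged and the structures are kept? Which way does each exchange go, and by how much? How high is the barrier at each level?

The shifts come before the barriers. Take the Minnesota level to begin with: going from B3LYP-D3(BJ)/def2-SVP to M06-2X/6-31G(d)//B3LYP-D3(BJ)/def2-SVP, in electronic energy in the gas phase, raises the barrier, counted from the separated molecules, by 1.7 kcal/mol. The other exchange keeps the basis set of the optimisation, and here going from B3LYP-D3(BJ)/def2-SVP to PBE0-D3(BJ)/def2-SVP//B3LYP-D3(BJ)/def2-SVP, in electronic energy in the gas phase, moves the barrier, counted from the separated molecules, by 0.7 kcal/mol, which counts as about the same.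

Only with the shifts in hand is it worth asking for the barriers themselves, in the same order of levels. For this one saddle point, keeping the structures of the saddle point and of the minima on both sides as B3LYP-D3(BJ)/def2-SVP gave them, the barrier in electronic energy above the separated molecules in the gas phase is 3.7 kcal/mol at B3LYP-D3(BJ)/def2-SVP, 5.3 kcal/mol at M06-2X/6-31G(d) and 3.0 kcal/mol at PBE0-D3(BJ)/def2-SVP.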